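`C/[N:4]=[CH:3]/[C:5]([N+](=O)[O-])=[CH:8]\[O:9][C:6](C)=O>>C[N:4](/[CH:3]=[C:5](/[N+](=O)[O-])[CH:8]=[O:9])[C:6](C)=O`

`CO[C:5](/[CH:3]=[N:4]/C)=[CH:8]/[O:9][C:6](C)=O>>CO/[C:5](=[CH:3]/[N:4](C)[C:6](C)=O)[CH:8]=[O:9]`

The two reactions shown share their class: either one, taken from left to right as drawn, is a 1,5-shift of an acyl group from oxygen to nitrogen.

Both reactions are built on the same chain of five atoms, N4, C3, C5, C8 and O9, with a methyl group on N4 and an acetyl group whose carbonyl carbon is C6. On the left-hand side, the nitro member and the methoxy member are each an open-chain ester, with the acetyl group on O9 at one end of the chain and an imine at the other end. On the right-hand side, each is an amide, with the acetyl group on N4 and an aldehyde group at the C8 end of the chain. In both reactions the N4-C6 bond forms and the O9-C6 bond breaks. N4-C3 drops to a single bond, and so does C5-C8. C3-C5 rises to a double bond, and so does C8-O9.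

The one group changed is the group on C5: a nitro group in the nitro member, a methoxy group in the methoxy member. It stands on C5 on both sides of each reaction. C5 is an atom of both C3-C5 and C5-C8, with C3 between it and N4 and C8 between it and O9.

Both reaction energies are defined alike: the difference between the reactant and the product, each at its lowest located minimum, with the left-hand side subtracted; the level B3LYP-D3(BJ)/def2-SVP and the gas phase are common to the four reaction energies; reaction energies are ranked with their signs, the more negative being the lower, and not ranked at 1.0 kcal/mol or less apart; structures are not part of the comparison: reactants and products are those of B3LYP-D3(BJ)/def2-SVP, and so are the harmonic frequencies; free energy is meant at 298.15 K, with each molecule as an ideal gas at 1 atm.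

Taken in electronic energy, the reaction energy is -14.1 kcal/mol in the nitro member's case and -8.3 kcal/mol in the methoxy member's; the nitro member's reaction energy is the lower of the two, by 5.8 kcal/mol.

In free energy the nitro member shows a reaction energy of -13.1 kcal/mol, the methoxy member one of -6.9 kcal/mol: a difference of 6.2 kcal/mol, and the nitro member lies lower.

Subtracting the nitro member's reaction energy from the methoxy member's gives the energy of a formal exchange: the methoxy member's reaction forwards, the nitro member's backwards.

From electronic energy to free energy, +1.0 kcal/mol is the shift of the nitro member's reaction energy and +1.4 kcal/mol that of the methoxy member's; the difference reads +5.8 kcal/mol in electronic energy and +6.2 kcal/mol in free energy and so changes by 0.4 kcal/mol.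

From 147 reactions of this class 168 pairs were formed and counted: by size, reaction energies shift by 1.5 kcal/mol in the median and differences change by 0.6 kcal/mol; eight in ten differences change by no more than 1.1 kcal/mol; a lower member is named in electronic energy in 107 pairs; in free energy that member stays lower in 98, gives way in none, and the call is too close in 9; this pair was itself counted.

Given a further pair from this class, the difference in electronic energy serves as the estimate in free energy, to within 1.1 kcal/mol eight times out of ten; of the 107 ranked pairs the ranking survives in 98; single reaction energies are shifted at least twice as much, 1.5 kcal/mol against 0.6 kcal/mol in the median; whether the harmonic treatment is right in itself, these counts do not say.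

Held against that rule, this pair's difference changes by 0.4 kcal/mol, within the rule's 1.1 kcal/mol; and the nitro member keeps the lower reaction energy from electronic energy to free energy.

How often such an estimate holds was counted on some computed cases of the class; for further cases it may hold less often.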